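Student: In what sequence do the bonds change when `[CH3:6][c:3]1[cH:4][cH:8][n:9](C)[n:5]1` opens to `CN=C=CC=NC`, and how high is the climb?

Let us start with what the drawings show. The reactant is a ring of five atoms: N9, N5, C3, C4 and C8. N9 carries a methyl group, and its ring neighbour N5 carries nothing outside the ring. C3, next to N5, bears the methyl carbon C6, while C4 and C8 each hold a hydrogen. In the product the ring is gone and the same atoms stand in an open chain, as the labelled equation shows: `C[n:9]1[n:5][c:3]([CH3:6])[cH:4][cH:8]1>>C[N:9]=[CH:8][CH:4]=[C:3]=[N:5][CH3:6]`. Two bonds break. N9-N5 breaks, which opens the ring, and C3-C6 breaks, which frees the methyl group from its carbon. One bond forms: C6-N5 forms, so the methyl group ends up on the nitrogen next door. C6, C3 and N5 make up the small triangle across which the methyl group moves.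

What would one expect from these structures alone? A forecaster who saw only the drawings reasoned that opening the ring and shifting a methyl group in the same step should both be costly, and it expected a very high barrier. The forecaster thought that the nitrogen-nitrogen bond would stretch and give way at the start, since N5 should only then be able to take up the methyl group. It reasoned that the methyl group could leave C3 only once that site existed. The forecaster judged that the open chain should be costly to make, so the transition state was expected to lie late. The forecaster pictured two distinct events in sequence over one saddle, so the path should run in two stages.

Now follow the path itself. Two conventions come in here: the charges are IAO charges and the bond orders are of Wiberg's kind, in the IAO basis, and energies are given in electronic energy at B3LYP-D3(BJ)/def2-SVP in the gas phase, unless something else is named, and a barrier is counted from the minimum at the reactant end of the path. The place to look is the top of the climb, with an eye on the ring bond between the two nitrogens and on the methyl carbon between C3 and N5: 64% into the stretch of the path in which the bonds change, the electronic energy at B3LYP-D3(BJ)/def2-SVP in the gas phase stands at 95.4 kcal/mol above the minimum at the reactant end of the path; C6-N5 is 1.89 Å long (bond order 0.41), C3-C6 is 1.66 Å long (0.64), N9-N5 is 3.03 Å long (0.08). In the calculation this summit amounts to a 95.4 kcal/mol barrier in electronic energy above the minimum at the reactant end of the path at B3LYP-D3(BJ)/def2-SVP in the gas phase. A single-point energy on the same geometry gives a 92.0 kcal/mol barrier in electronic energy above the minimum at the reactant end of the path at ωB97M-V/def2-TZVP//B3LYP-D3(BJ)/def2-SVP in the gas phase. On the height, the blind forecast of 85.0 kcal/mol for the barrier in electronic energy above the minimum at the reactant end of the path at B3LYP-D3(BJ)/def2-SVP in the gas phase came out 10.4 kcal/mol too low.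

Where does this summit stand among the bond changes? The blind forecast that the transition state would be late does not hold: judged by how far the bond changes have come, the transition state is central.

Next, the sequence you asked about. For the ring bond against the methyl carbon's old bond, the forecast that N9-N5 would change before C3-C6 along the path holds: along the path C3-C6 lags behind N9-N5. The two bonds of the methyl shift are a separate matter, and here along the path C6-N5 and C3-C6 change together. Does that make the path fall into separate parts? The blind forecast that the path would run in two stages does not hold: the path has a single stage.

What remains is the product end, where the question is where the methyl carbon has come to rest and how the two nitrogens stand to each other: 100% into the stretch of the path in which the bonds change, the electronic energy at B3LYP-D3(BJ)/def2-SVP in the gas phase stands at 72.1 kcal/mol above the minimum at the reactant end of the path; C6-N5 is 1.48 Å long (bond order 0.93), C3-C6 is 2.20 Å long (0.06), N9-N5 is 3.40 Å long (0.07).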